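Bonds to make and break, by label, for this step: `N#C[C:3](=[CH2:5])[CH-:7][N+:9]#[C:6]c1ccccc1F>>N#C[C:3]1=[CH:7][N:9]=[C:6](c2ccccc2F)[CH2:5]1`. The step drawn here, read from left to right, is a 1,5-electrocyclisation of a C-vinyl nitrile ylide. The one bond to make is C5-C6; nothing on the drawing breaks outright, and no atom leaves its partner. On the left stands `[CH2:5]=[C:3](C#N)[CH-:7][N+:9]#[C:6]c1ccccc1F`, an open chain. C5 is its methylene end, double-bonded to C3. C3 carries the cyano group and a single bond to C7. C7 carries one hydrogen and the formal negative charge, and it is bonded to N9, which has the formal positive charge and a triple bond to C6. C6 carries the aryl group, a phenyl ring with fluorine on the carbon next to the point of attachment. On the right stands `N#C[C:3]1=[CH:7][N:9]=[C:6](c2ccccc2F)[CH2:5]1`, a neutral five-membered ring of four carbons and one nitrogen: C3, C7, N9, C6 and C5. C5-C6 closes that ring. C3-C5 drops to a single bond, and C7-C3 rises to a double bond. C6-N9 is triple on the left and double on the right. The formal charges on C7 and N9 are gone on the product side. The comparison is of electronic energies in the gas phase; the geometries come from B3LYP-D3(BJ)/def2-SVP and stay the same at both levels; each reaction energy is taken between the reactant and the product, each at its lowest located minimum. At M06-2X/def2-TZVP this step's reaction energy is -50.7 kcal/mol; at ωB97M-V/def2-TZVP it is -53.7 kcal/mol; the shift is -3.0 kcal/mol. In this class, with 145 steps counted, the median shift is -3.9 kcal/mol and eight of ten fall between -4.3 kcal/mol and -3.1 kcal/mol; among those counted, this step lies over that span. On a further step of the class, the class's rule gives that step's reaction energy at ωB97M-V/def2-TZVP as the one at M06-2X/def2-TZVP less 3.9 kcal/mol, with a margin of 0.8 kcal/mol, as far as that span reaches from the median; the margin is on the shift between the two levels alone, not on how accurate either level is. For this step the rule yields -50.7 kcal/mol less 3.9 kcal/mol, that is -54.6 kcal/mol; the calculation at ωB97M-V/def2-TZVP has -53.7 kcal/mol, 0.9 kcal/mol away, outside the margin; without the median shift the two values lie 3.0 kcal/mol apart.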